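In `CS[C:5]#[CH:2].C[S:1][OH:4]>>CS/[CH:5]=[CH:2]/[S@@:1](C)=[O:4]`, C5 of the alkyne carries a methylthio group, and C2, the terminal carbon of the triple bond, carries a single hydrogen atom. The other molecule is methanesulfenic acid, in which S1 carries a methyl group and is singly bonded to O4, and O4 carries H4. The acidic hydrogen H4 passes from oxygen to carbon: O4-H4 breaks and C5-H4 forms, placing H4 on the carbon that bears the methylthio group. In the same step C2-S1 forms, linking the terminal carbon of the alkyne to the sulfur of the acid. The triple bond C5-C2 becomes a double bond, and so does the single bond S1-O4. The product is a vinyl sulfoxide: S1, now a stereogenic centre, carries O4 as its sulfoxide oxygen, and the double bond C5-C2 has the (E) form, with the methylthio group on C5 and S1 on C2 on opposite sides.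

A card (a summary in numbers, counted over reactions of one class) of this reaction's class rests on 43 reactions that we have computed ourselves; each is, as drawn, a syn addition of a sulfenic acid to an alkyne over five centres, giving the vinyl sulfoxide; without exception they pair a terminal alkyne with methanesulfenic acid or another sulfenic acid; the card takes, of each reaction, the path that forms the new stereogenic double bond in the (E) form. What changes across the card's reactions: the group on the triple bond and the group on the sulfur of a sulfenic acid; apart from that they are drawn alike. At ωB97M-V/def2-TZVP//B3LYP-D3(BJ)/def2-SVP in the gas phase, all energies are electronic; a barrier counts from the separated molecules. The barriers on the card centre on a median of 14.5 kcal/mol and, for eight of ten, stay between 9.9 kcal/mol and 17.8 kcal/mol. For a member left out, the estimate by the others' median lies 2.6 kcal/mol from its calculated barrier on the mean; it comes within two kcal/mol for 42% of the members. For this reaction the estimate, the median of the other members, is 14.6 kcal/mol. This reaction's barrier from the calculation itself is 9.5 kcal/mol. This reaction's barrier falls under the lower end of the span of eight of ten of the card's barriers. At 5.1 kcal/mol too high, the estimate's miss is larger than the card's mean error of 2.6 kcal/mol. At the saddle point, eight of ten of the card's reactions show C5-H4 at 1.41 Å to 1.57 Å; estimate 1.49 Å, calculation 1.56 Å; eight of ten of the card's reactions show C2-S1 at 2.28 Å to 2.38 Å; estimate 2.33 Å, calculation 2.30 Å; eight of ten of the card's reactions show O4-H4 at 1.09 Å to 1.19 Å; estimate 1.14 Å, calculation 1.09 Å.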